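`CC(C)[C:8](/[CH:3]=[N:9]/C)=[N+:2]=[N-:6]`

What barrier, what N9-N6 distance and what position of the transition state belong to the step `CC(C)[C:8](/[CH:3]=[N:9]/C)=[N+:2]=[N-:6]>>CC(C)[c:8]1[cH:3][n:9](C)[n:6][n:2]1`?

The forecaster pictured the lone pair on N9 reaching over to the terminal diazo nitrogen N6. In the drawn reactant, C8 is bonded to C3, to the isopropyl group and to N2. N2 is bonded to N6, the end of the diazo group, and these two atoms carry the formal charges. C3 is doubly bonded to N9, which bears the methyl group. The drawn product holds a five-membered ring with three nitrogens and no formal charges. The one new bond in the drawing is N9-N6. The step drawn here, read from left to right, is a ring closure of an alpha-diazoimine to a 1,2,3-triazole.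

The forecaster reasoned that the alkyl group on N9 should make that nitrogen a good nucleophilic end and that N6 should be electrophilic. The forecaster assumed that the two ends would stand close once the chain had turned to bring them together. It argued that a nearly planar conjugated chain should close readily. The barrier would still carry a cost for bringing N9 and N6 together and for the lost delocalization of the open chain. The forecaster reasoned that the large driving force should pull the transition state toward the reactant side. It judged that the need for real orbital overlap between the two ends should hold it near the midpoint. The forecaster concluded that the transition state should be central and that the N9-N6 distance there should be the distance of a central saddle point.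

Next comes the calculation. The level is ωB97M-V/def2-TZVP//B3LYP-D3(BJ)/def2-SVP in the gas phase and the energies are given in free energy (harmonic, 1 M), unless something else is named; a barrier is counted from the minimum at the reactant end of the path. The path has a single stage, and the saddle point has a single imaginary frequency of 197i cm-1. For the height of the step, the calculation gives a 9.5 kcal/mol barrier in free energy (harmonic, 1 M) above the minimum at the reactant end of the path at ωB97M-V/def2-TZVP//B3LYP-D3(BJ)/def2-SVP in the gas phase. The blind forecast of 12.0 kcal/mol for the barrier in free energy (harmonic, 1 M) above the minimum at the reactant end of the path at ωB97M-V/def2-TZVP//B3LYP-D3(BJ)/def2-SVP in the gas phase was 2.5 kcal/mol too high. The ring closure as a whole has a reaction energy in free energy (harmonic, 1 M) between the minima at the two ends of the path at ωB97M-V/def2-TZVP//B3LYP-D3(BJ)/def2-SVP in the gas phase that comes to -25.6 kcal/mol.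

The closed ring shows an N9-N6 distance of 1.34 Å at the product end of the path. The optimised saddle point holds an N9-N6 distance of 2.29 Å at the transition state. The forecast of 2.08 Å for N9-N6 was 0.21 Å too short.

The position of the saddle point remains. For this question, the bond orders are of Wiberg's kind, in the IAO basis and the charges are IAO charges, at B3LYP-D3(BJ)/def2-SVP. The new bond appears as N9-N6 with a bond order of 0.31 at the transition state, and N9-N6 has made 20% of its change in bond order. The remaining changing bonds show C3-C8 with a bond order of 1.19, N9-C3 with a bond order of 1.72 and N2-N6 with a bond order of 2.20. The blind forecast that the transition state would be central does not hold: this is an early transition state.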